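In `COC(=O)[c:9]1c(=O)o[cH:8][cH:6][cH:1]1.O=[N+]([O-])[CH:4]=[CH2:7]>>COC(=O)[C@:9]12C(=O)O[C@H:8]([CH:6]=[CH:1]1)[C@@H:4]([N+](=O)[O-])[CH2:7]2`, two bonds have to be made, C9-C7 and C8-C4, and none has to be broken. The step drawn here, read from left to right, is a Diels-Alder reaction of a 2-pyrone with an alkene. The pyrone, `COC(=O)[c:9]1[cH:1][cH:6][cH:8]oc1=O`, is a six-membered ring of five carbons and one oxygen, in which the ring oxygen links C8 to a lactone carbonyl carbon that is bonded in turn to C9. C9 carries a methyl ester group, while C1, C6 and C8 each bear one hydrogen. The ring's two carbon-carbon double bonds are drawn as C9-C1 and C6-C8, joined through the single bond C1-C6. The alkene, `[CH2:7]=[CH:4][N+](=O)[O-]`, has two carbons: C4 bears the nitro group and one hydrogen, and C7 is a methylene end. C4 takes the new bond to C8, and C7 takes the new bond to C9. C9-C1 and C6-C8 each drop to a single bond, C1-C6 rises to a double bond, and C7-C4 drops to a single bond. New in the product, `COC(=O)[C@@:9]12[CH:1]=[CH:6][C@@H:8](OC1=O)[C@@H:4]([N+](=O)[O-])[CH2:7]2`, is a six-membered carbocycle made up of C9, C1, C6, C8, C4 and C7, bridged between C9 and C8 by the lactone unit. C9 now bears four carbons: C1, C7, the ester carbon and the lactone carbonyl carbon. C8 bears the ring oxygen, C6, C4 and one hydrogen. Both barriers are electronic energies in the gas phase, counted from the separated molecules, on geometries from B3LYP-D3(BJ)/def2-SVP. 24.1 kcal/mol at B3LYP/def2-SVP, 13.2 kcal/mol at B3LYP-D3(BJ)/def2-SVP: this step's barrier moves by -10.9 kcal/mol between the two. The 180 steps of its class computed alike show -12.4 kcal/mol in the median for that change, eight of ten between -13.5 kcal/mol and -11.0 kcal/mol: this step lies over the upper end of that span. To estimate the barrier at B3LYP-D3(BJ)/def2-SVP of a next step computed alike, take its barrier at B3LYP/def2-SVP, add the median of the class and keep 1.4 kcal/mol as allowance; eight of ten or more of the counted steps lay inside. Taken as it is, this step's barrier at B3LYP/def2-SVP misses the one at B3LYP-D3(BJ)/def2-SVP by 10.9 kcal/mol; the class's median added gives a sum of 11.7 kcal/mol, 1.5 kcal/mol away: outside the allowance. The 180 steps counted include this step.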